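Both paths open a four-membered ring, and a sceptic wants the drawings settled before anything else. The E-alkene path starts from `CO[C:2]1=[C:7](OC)[C@H:5](O[Si](C)(C)C)[C:6]1=O`. The Z-alkene path starts from `CO[C:2]1=[C:7](OC)[C@@H:5](O[Si](C)(C)C)[C:6]1=O`, and this drawing differs in the handedness written at C5 and nowhere else. The two drawings are mirror images, and either enantiomer can take either path. What sits where? C6 is the ketone carbon. C2 and C7 share the ring double bond, and each carries a methoxy group. C5 carries a hydrogen and the trimethylsilyloxy group, and it is bonded to C6 and to C7.

Which bonds change? The list is one and the same for the two paths. C6-C5 breaks, and that opens the ring. C6-C2 rises to a double bond, giving a ketene end. C7-C5 rises to a double bond. C2-C7 drops to a single bond. The paths therefore differ by name and by the arrangement at the alkene between C5 and C7. One path ends at `COC(=C=O)/C(=C\O[Si](C)(C)C)OC` and the other at `COC(=C=O)/C(=C/O[Si](C)(C)C)OC`.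

Three things have to be known, and the drawings leave all three open. Where along its path does each transition state stand? How high is each barrier? And what, at the saddle points, sets one path beside the other?

Position comes up to begin with, and progress and charge need a convention: charges are IAO charges and bond orders are Wiberg bond orders in the IAO basis, at B3LYP-D3(BJ)/def2-SVP. In the optimised structures, the transition state is late in both paths. Do the breaking bond or the charge at C5 tell the two saddle points apart? In the calculation, the two paths are about the same in the C6-C5 distance and the charge on C5, all at the transition state.

Now the energies, with their terms stated once. Unless something else is named, an energy here is an electronic energy at ωB97M-V/def2-TZVP on geometries from B3LYP-D3(BJ)/def2-SVP in the gas phase, and a barrier is counted from the reactant at its lowest located minimum. How high, then, is each barrier? From the E-alkene path to the Z-alkene path the barrier in electronic energy above the reactant at its lowest located minimum at ωB97M-V/def2-TZVP//B3LYP-D3(BJ)/def2-SVP in the gas phase goes down by 11.1 kcal/mol, from 39.5 kcal/mol to 28.4 kcal/mol. On these barriers, the Z-alkene path is favoured over the E-alkene path, of the paths computed.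

A careful reader now checks the end points, as the two products carry their alkenes in different arrangements. Do the ring-opened products separate the paths? The reaction energy in electronic energy between the separate, relaxed molecules of the two sides at ωB97M-V/def2-TZVP//B3LYP-D3(BJ)/def2-SVP in the gas phase on the E-alkene path, 17.6 kcal/mol, and that on the Z-alkene path, 18.5 kcal/mol, are about the same.

Back at the saddle point, one atom remains to ask about: C6, the carbon that leaves the ring as the ketene centre. What charge does it carry on each path? The charge on C6 at the Z-alkene transition state, 0.30 e, is more negative than that at the E-alkene transition state, 0.33 e.

One last question concerns the method itself: what do the two barriers come to at the level that supplied the geometries? The barrier in electronic energy above the reactant at its lowest located minimum at B3LYP-D3(BJ)/def2-SVP in the gas phase on the E-alkene path, 35.1 kcal/mol, is higher than that on the Z-alkene path, 23.6 kcal/mol.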